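`C[C:5](=[O:2])[C@H:6](c1ccccn1)[SiH:1](C)C>>C/[C:5]([O:2][SiH:1](C)C)=[CH:6]\c1ccccn1`

`C[C:5](=[O:2])[C@@H:6](c1ccncc1)[SiH:1](C)C>>C/[C:5]([O:2][SiH:1](C)C)=[CH:6]\c1ccncc1`

As drawn, from left to right, either reaction is a 1,3-shift of a silyl group from carbon to oxygen.

Both the 2-pyridyl member and the 4-pyridyl member begin from a ketone with the same reacting frame. The carbonyl carbon C5 carries a methyl group and is double-bonded to O2. Its other neighbour, C6, carries one hydrogen, a pyridyl ring and a dimethylsilyl group, whose silicon, Si1, has its own hydrogen and two methyl groups. The reacting atoms make up a chain, Si1, C6, C5, O2, with silicon and oxygen at its two ends. In both reactions, Si1-O2 forms and Si1-C6 breaks. C6-C5 rises to a double bond and C5-O2 drops to a single bond.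

The one group changed is the pyridyl ring, a six-membered ring with one nitrogen. It sits directly on C6, a reacting atom that gives up its bond to silicon. In the 2-pyridyl member the ring nitrogen is adjacent to the ring carbon bonded to C6; in the 4-pyridyl member the ring nitrogen stands opposite that carbon, across the ring.

The products are silyl enol ethers: O2 carries the dimethylsilyl group, C5 keeps its methyl group, and C6 keeps its hydrogen and the pyridyl ring.

At 1.0 kcal/mol or less a gap counts as too close to call; the zero of both barriers is the reactant at its lowest located minimum; each structure is optimised at B3LYP-D3(BJ)/def2-SVP, and the harmonic frequencies are computed on it at the same level; the barriers are told at B3LYP-D3(BJ)/def2-SVP, in the gas phase, all of them; a free energy here means 298.15 K and an ideal gas at 1 atm for every molecule.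

For the 2-pyridyl member the barrier in electronic energy is 27.0 kcal/mol, for the 4-pyridyl member it is 30.1 kcal/mol: the two lie 3.1 kcal/mol apart, and the 2-pyridyl member has the lower barrier.

The 2-pyridyl member's barrier stands at 26.3 kcal/mol and the 4-pyridyl member's at 29.5 kcal/mol in free energy; the gap is 3.2 kcal/mol, and the lower barrier is the 2-pyridyl member's.

The change from electronic energy to free energy moves the 2-pyridyl member's barrier by -0.7 kcal/mol and the 4-pyridyl member's by -0.6 kcal/mol: the gap (the 4-pyridyl member's barrier less the 2-pyridyl member's) goes from +3.1 kcal/mol to +3.2 kcal/mol and so moves by 0.1 kcal/mol.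

Among 196 counted pairs that 185 reactions of the class form, the sizes of the moves have these medians: 0.4 kcal/mol for a barrier, 0.5 kcal/mol for a gap; for eight of ten gaps the move is 0.9 kcal/mol or less; where the gap is called in electronic energy, in 127 pairs, the order holds in free energy in 105, turns in none and is too close to call in 22; this pair is one of those counted.

With a further pair of the class in view, the gap in electronic energy carries over to free energy as it is, within 0.9 kcal/mol in eight cases of ten; against a gap's 0.5 kcal/mol, a barrier's own median move is 0.4 kcal/mol: no more; the 0.9 kcal/mol comes from the spread of the gaps' moves and holds nothing of the error of the harmonic treatment.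

For this pair the gap's move is 0.1 kcal/mol: within the 0.9 kcal/mol of eight in ten; and the order stands: the lower barrier is the 2-pyridyl member's in electronic energy and in free energy.

How often such an estimate holds was counted on some computed cases of the class; for further cases it may hold less often.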